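In the reactant `O=[c:3]1[o:6][c:9](-c2ccncc2)[n:7][s:5]1`, the atoms C3, O6, C9, N7 and S5 form a five-membered ring, and three of these ring atoms, O6, N7 and S5, are heteroatoms. C3 is a carbonyl carbon: it bears an exocyclic oxygen and lies between O6 and S5. C9 lies between O6 and N7 and carries the single substituent of the ring, a pyridyl group joined through the carbon across that six-membered ring from its nitrogen. S5 has C3 and N7 as its two neighbours. Written with localised bonds, the five-membered ring has a double bond between C9 and N7 and single bonds everywhere else, and the reactant bears no formal charge. The reaction as drawn is `O=[c:3]1[o:6][c:9](-c2ccncc2)[n:7][s:5]1>>O=[C:3]=[O:6].c1cc([C:9]#[N+:7][S-:5])ccn1`. As drawn, from left to right, this step is a loss of carbon dioxide from a 1,3,4-oxathiazol-2-one to a nitrile sulfide.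

Two bonds of the five-membered ring break in this step: C9-O6 and S5-C3. These two cuts divide the ring into two fragments. One holds C3, O6 and the exocyclic oxygen; the other holds C9, N7, S5 and the pyridyl group. The bond between nitrogen and sulfur stands on both sides of the arrow, and the pyridine ring stays attached to C9 as drawn. In the first fragment, C3-O6 rises to a double bond, and C3 now bears two doubly bonded oxygens. In the second fragment, C9-N7 rises to a triple bond. C9 now bears N7 and the pyridyl group, N7 carries a formal positive charge, and S5, bonded to N7 alone, carries a formal negative charge.

B3LYP-D3(BJ)/def2-SVP for energies, geometries and harmonic frequencies alike, an ideal gas at 298.15 K and 1 atm; in this class one molecule passes through the saddle point, and barriers count from the reactant at its lowest located minimum. The Gibbs free energy of activation is the electronic barrier plus the changes in zero-point energy and thermal enthalpy, plus the entropy term, which is minus the temperature times the change in entropy. 34.8 kcal/mol in electronic energy, 31.6 kcal/mol in free energy: a correction of -3.2 kcal/mol. By itself the entropy term is -1.6 kcal/mol: on one molecule's way to the saddle point, translation and nearly all rotation stay as they were. Over 197 counted reactions of the class: a median of -3.4 kcal/mol, -4.0 kcal/mol to -2.9 kcal/mol for four in five; here it lies inside that range. Among these reactions a correction of -3.4 kcal/mol brought the electronic barrier to the one in free energy, within a margin of 0.6 kcal/mol, in at least four cases in five. Here: 31.4 kcal/mol with the median correction, 31.6 kcal/mol by the calculation: 0.2 kcal/mol apart, inside the margin. With the geometries unchanged, a better level, ωB97M-V/def2-TZVP, gives this step an electronic barrier of 43.1 kcal/mol.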